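`COC/[CH:9]=[CH:6]/[CH:8]=[CH2:3].N#C/[CH:2]=[CH:5]\C#N`

What has to be known before anyone may speak of the barrier of this step? Start with the ring in which the bonds change: six atoms, C3, C8, C6 and C9 of the diene `[CH2:3]=[CH:8]/[CH:6]=[CH:9]/COC`, and C2 and C5 of its partner `N#C/[CH:2]=[CH:5]\C#N`. C3-C2 forms and C9-C5 forms, so a six-membered carbocycle closes in the product `COC[C@@H:9]1[CH:6]=[CH:8][CH2:3][C@H:2](C#N)[C@@H:5]1C#N`. Within the diene, C3-C8 drops to a single bond and C6-C9 drops to a single bond, while C8-C6 rises to a double bond. In the dinitrile, C2-C5 drops to a single bond. The saddle point is the endo one.

The drawing says which bonds change; it is silent on the height of the climb. How high is it, and in which kind of energy? A convention has to come before any value: barriers are counted from the separated molecules; unless something else is named they are given in electronic energy, in the gas phase, at ωB97M-V/def2-TZVP//B3LYP-D3(BJ)/def2-SVP. On that footing the calculation finds a barrier of 13.1 kcal/mol in electronic energy above the separated molecules at ωB97M-V/def2-TZVP//B3LYP-D3(BJ)/def2-SVP in the gas phase.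

That value belongs to nuclei held still. Zero-point energy is the vibrational energy that a molecule keeps even in its ground vibrational state. What does it do to the climb? With this term counted, the saddle point stands at a barrier of 15.0 kcal/mol in electronic energy with zero-point energy above the separated molecules at ωB97M-V/def2-TZVP//B3LYP-D3(BJ)/def2-SVP in the gas phase.

What comes with the thermal terms? As for the enthalpy, going from electronic energy to enthalpy at B3LYP-D3(BJ)/def2-SVP in the gas phase raises the barrier, counted from the separated molecules, by 1.1 kcal/mol.

Two molecules become one species at the saddle point, and the next kind of energy to ask about is the free energy. How does the step look there? The computed answer is a barrier of 28.2 kcal/mol in free energy (harmonic, 1 atm) above the separated molecules at ωB97M-V/def2-TZVP//B3LYP-D3(BJ)/def2-SVP in the gas phase. Seen as a shift, going from electronic energy to free energy (harmonic, 1 atm) at B3LYP-D3(BJ)/def2-SVP in the gas phase raises the barrier, counted from the separated molecules, by 15.1 kcal/mol.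

The harmonic treatment takes every low mode as a true vibration. What follows when these modes are handled differently? The result is then a barrier of 28.9 kcal/mol in free energy (low modes after Grimme, 1 atm) above the separated molecules at ωB97M-V/def2-TZVP//B3LYP-D3(BJ)/def2-SVP in the gas phase.

One choice remains, the standard state. What does the same saddle point give at the other one? With harmonic modes it yields a barrier of 26.4 kcal/mol in free energy (harmonic, 1 M) above the separated molecules at ωB97M-V/def2-TZVP//B3LYP-D3(BJ)/def2-SVP in the gas phase. With the low modes treated after Grimme, the same standard state leaves a barrier of 27.0 kcal/mol in free energy (low modes after Grimme, 1 M) above the separated molecules at ωB97M-V/def2-TZVP//B3LYP-D3(BJ)/def2-SVP in the gas phase.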